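`COC(=O)[C:5]1=[C:4](c2ccc(C#N)cc2)[N:1](C)[C:3](=[O:2])[C:7]1=[O:9]>>COC(=O)[C:5](/[C:4](c1ccc(C#N)cc1)=[N:1]/C)=[C:7]=[O:9].[C-:3]#[O+:2]`

`COC(=O)[C:5]1=[C:4](C(F)(F)F)[N:1](C)[C:3](=[O:2])[C:7]1=O>>COC(=O)[C:5](/[C:4](C(F)(F)F)=[N:1]/C)=[C:7]=O.[C-:3]#[O+:2]`

Taken from left to right as drawn, the one reaction is a loss of carbon monoxide from a pyrrole-2,3-dione to an imidoylketene and so is the other.

Both the 4-cyanophenyl member and the trifluoromethyl member have one molecule on the left-hand side: a five-membered ring of N1, C3, C7, C5 and C4, with a methyl group on N1, an ester group on C5, a ring carbonyl at each of C3 and C7, and a double bond between C5 and C4. The right-hand side of each holds two molecules: carbon monoxide, made up of C3 and O2, and an open chain that contains N1, C4, C5 and C7. Two bonds are gone, N1-C3 and C3-C7, and the ring is gone with them. No new link joins two atoms that were unconnected on the left-hand side. N1-C4 rises to a double bond. C7-C5 rises to a double bond, and C5-C4 drops to a single bond. C3-O2 rises to a triple bond, drawn with a negative formal charge on C3 and a positive one on O2.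

The one group changed is the group on C4, an atom whose bonds change, and it sits on C4 on both sides. In the 4-cyanophenyl member, C4 carries a carbon of a benzene ring, with the cyano group further off at the para position of that ring. In the trifluoromethyl member, C4 carries a carbon bearing three fluorine atoms.

Lower means more negative or less positive, and a lower member is named only where the two differ by more than 1.0 kcal/mol; right-hand side less left-hand side, taken between the separate, relaxed molecules of the two sides: that is either member's reaction energy; the structures of reactants and products were optimised once, at B3LYP-D3(BJ)/def2-SVP, and their harmonic frequencies come from that level too; the reaction energies compared come from the single level B3LYP-D3(BJ)/def2-SVP, for the gas phase; free energy is meant at 298.15 K, with each molecule as an ideal gas at 1 atm; two product molecules have more free motion than the one reactant had, and only the free energy counts that gain of entropy.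

The reaction energies in electronic energy are 38.8 kcal/mol (the 4-cyanophenyl member) and 35.2 kcal/mol (the trifluoromethyl member); the difference comes to 3.6 kcal/mol, and the lower value belongs to the trifluoromethyl member.

In free energy, 22.4 kcal/mol is computed as the reaction energy of the 4-cyanophenyl member, 19.2 kcal/mol as that of the trifluoromethyl member: the trifluoromethyl member is lower in reaction energy by 3.2 kcal/mol.

Subtracting the 4-cyanophenyl member's reaction energy from the trifluoromethyl member's gives the energy of a formal exchange: the trifluoromethyl member's reaction forwards, the 4-cyanophenyl member's backwards.

On going from electronic energy to free energy the reaction energy of the 4-cyanophenyl member shifts by -16.4 kcal/mol, the one of the trifluoromethyl member by -16.0 kcal/mol; the difference was -3.6 kcal/mol and becomes -3.2 kcal/mol: a change of 0.4 kcal/mol.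

For 202 pairs from 139 reactions of the class, 0.4 kcal/mol is the median size of a difference's change, 16.5 kcal/mol that of a reaction energy's shift; in eight pairs out of ten the change is 0.8 kcal/mol or less; ranking is possible in electronic energy for 150 pairs: in free energy the ranking comes out the same in 144, opposite in none, too close to call in 6; that count includes this pair.

For one more pair from the class, the difference in electronic energy serves as the estimate in free energy, to within 0.8 kcal/mol eight times out of ten; of the 150 ranked pairs the ranking survives in 144; the 0.4 kcal/mol of a difference compares with 16.5 kcal/mol for a reaction energy on its own: at least double; the accuracy of the harmonic treatment is not what these counts test.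

Carried over unchanged, this pair's difference would be off by 0.4 kcal/mol, within the 0.8 kcal/mol allowed; in electronic energy as in free energy, the lower reaction energy belongs to the trifluoromethyl member.

How often such an estimate holds was counted on some computed cases of the class; for further cases it may hold less often.

With the geometries unchanged, a better level, ωB97M-V/def2-TZVP, gives electronic reaction energies of +27.8 kcal/mol for the 4-cyanophenyl member and +24.4 kcal/mol for the trifluoromethyl member.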